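Notes to self on `C/[C:9](O)=[C:4](\C)C[NH:2][CH:8]=O>>C[C@:9](O)([CH:8]=O)[C@:4]1(C)C[NH:2]1`. Start with what sits where. In `C/[C:9](O)=[C:4](\C)C[NH:2][CH:8]=O` C9 and C4 are the two carbons of a double bond. C9 carries a methyl group and a hydroxyl group; C4 carries a methyl group and a methylene group. That methylene leads on to N2, and N2 holds one hydrogen and the formyl carbon C8, which has its own hydrogen and a double-bonded oxygen.

Now the product `C[C@:9](O)([CH:8]=O)[C@:4]1(C)C[NH:2]1`. The formyl group has moved from nitrogen to carbon: N2-C8 breaks and C9-C8 forms. N2-C4 forms as well, and C4, the methylene carbon and N2 then make up a three-membered ring in the product. C9-C4 drops to a single bond. At the saddle point the reacting atoms N2, C8, C9 and C4 form a ring of four atoms.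

The saddle point and the minima on both sides were optimised once; the remaining levels are single points on those geometries. Convention for everything below: the level is B3LYP-D3(BJ)/def2-SVP in the gas phase and the energies are given in electronic energy, unless something else is named; a barrier is counted from the minimum at the reactant end of the path.

Open questions for these notes. How high is the climb through this four-atom ring? Which way does the barrier move, and by how much, when the level changes? And what does the step cost from end to end?

Shifts come ahead of absolute values, starting with the geometry's own level stripped of its dispersion term: set against B3LYP-D3(BJ)/def2-SVP, B3LYP/def2-SVP//B3LYP-D3(BJ)/def2-SVP raises the barrier, counted from the minimum at the reactant end of the path, by 1.9 kcal/mol, both in electronic energy in the gas phase. Next level along: set against B3LYP-D3(BJ)/def2-SVP, M06-2X/def2-TZVP//B3LYP-D3(BJ)/def2-SVP raises the barrier, counted from the minimum at the reactant end of the path, by 1.3 kcal/mol, both in electronic energy in the gas phase.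

Then the barriers themselves, in the same order of levels. The calculation gives a 65.9 kcal/mol barrier in electronic energy above the minimum at the reactant end of the path at B3LYP-D3(BJ)/def2-SVP in the gas phase. The next entry is a 67.9 kcal/mol barrier in electronic energy above the minimum at the reactant end of the path at B3LYP/def2-SVP//B3LYP-D3(BJ)/def2-SVP in the gas phase. After that the calculation gives a 67.2 kcal/mol barrier in electronic energy above the minimum at the reactant end of the path at M06-2X/def2-TZVP//B3LYP-D3(BJ)/def2-SVP in the gas phase. The fourth entry is a 64.9 kcal/mol barrier in electronic energy above the minimum at the reactant end of the path at ωB97M-V/def2-TZVP//B3LYP-D3(BJ)/def2-SVP in the gas phase.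

Reaction energies, kept apart from the barriers. The calculation gives a 27.5 kcal/mol reaction energy in electronic energy between the minima at the two ends of the path at B3LYP-D3(BJ)/def2-SVP in the gas phase. Then comes a 29.5 kcal/mol reaction energy in electronic energy between the minima at the two ends of the path at B3LYP/def2-SVP//B3LYP-D3(BJ)/def2-SVP in the gas phase. On the same geometries the calculation gives a 20.7 kcal/mol reaction energy in electronic energy between the minima at the two ends of the path at M06-2X/def2-TZVP//B3LYP-D3(BJ)/def2-SVP in the gas phase. The closing entry is a 21.4 kcal/mol reaction energy in electronic energy between the minima at the two ends of the path at ωB97M-V/def2-TZVP//B3LYP-D3(BJ)/def2-SVP in the gas phase.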